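A: The forecaster could see the structures, the bonds that change, the level and the medium. It could see no number of the calculation. The step it was shown is this: `CC(c1cc[c:1]([C:7]([C@@H]2[C@H](CC(O)=O)[C@H](NC2)C(=O)O)=[CH2:4])cc1)(C)C.C1CC[CH:8]CC1>>c1[c:1](ccc(c1)C(C)(C)C)[C:7]([C@@H]1[C@H](CC(=O)O)[C@@H](C(=O)O)NC1)[CH2:4][CH:8]1CCCCC1`

B: What can be read off the drawing?

A: C8 is the radical carbon of the six-membered ring, and C4 is the methylene carbon of the alkene. The new bond C4-C8 forms, and C4-C7 becomes single. C7 carries the aryl ring through C1, and it also carries a five-membered nitrogen ring with two acid groups. The drawing shows an attack of a carbon radical on the methylene carbon of a vinyl arene.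

B: How did the forecaster reason toward a barrier?

A: The forecaster reasoned that unsubstituted C4 would take the attack. It expected the unpaired electron to sit on C7, stabilised by the aryl ring. The forecaster expected a strongly exothermic step.

B: And the contact between the partners?

A: The forecaster reasoned that this large substrate could bind the radical through dispersion contacts. It reasoned that part of that stabilisation would be lost in the directed approach. It expected that loss to add to the barrier.

B: What did it picture for the forming bond?

A: The forecaster reasoned that so exothermic a step should have an early transition state. It expected a long C4-C8 separation there.

B: Now the calculation. What are its terms?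

A: For the energies below, the measure is gas-phase electronic energy, from the two partners' complex. Both geometries and energies stem from OrbMol v2 (a neural network potential).

B: How high does the barrier lie?

A: The addition has a 6.6 kcal/mol barrier. The blind guess of 6.5 kcal/mol for the barrier proved 0.1 kcal/mol too low. One conformer and arrangement of the partners was followed, and a lower one is not ruled out.

B: And the energy of the whole step?

A: The calculation shows a reaction energy of -30.7 kcal/mol, between the two end minima.

B: What do the optimised structures say about the alkene bond?

A: They have C4-C7 at 1.33 Å at the reactant end, a C4-C7 distance of 1.36 Å in the transition structure and a C4-C7 distance of 1.51 Å at the product end.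

B: And the bond from C7 into the aryl ring?

A: Here the structures give a C7-C1 distance of 1.49 Å at the reactant end of the path, a C7-C1 distance of 1.48 Å in the transition state and a C7-C1 distance of 1.43 Å at the product end of the path.

B: That leaves the new bond.

A: The computed structures have C4-C8 of length 1.55 Å at the end of the path and a C4-C8 distance of 2.34 Å in the transition state. The guess of 2.33 Å for C4-C8 was 0.01 Å too short. The potential was trained to match ωB97M-V/def2-TZVPD.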